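The bonds to be made and broken are read from the labelled reaction `CC(=O)c1cc[n:9]cc1.C[C:7](=[O:1])[O:8][OH:4]>>CC(=O)c1cc[n+:9]([O-:4])cc1.C[C:7]([OH:1])=[O:8]`. The step drawn here, read from left to right, is an oxidation of a pyridine at nitrogen to its N-oxide by a peracid. N9-O4 and H4-O1 are the new bonds on the product side; O4-H4 and O4-O8 are gone. Two molecules stand on the left. `CC(=O)c1cc[n:9]cc1` is a pyridine, a six-membered ring with N9 as its one nitrogen atom and an acetyl group on the ring carbon opposite N9. N9 is bonded to two ring carbons and bears neither hydrogen nor formal charge. `C[C:7](=[O:1])[O:8][OH:4]` is peracetic acid: C7 carries a methyl group, a double bond to O1 and a single bond to O8, while O8 is bonded to O4 and O4 to H4. Two molecules stand on the right as well. `CC(=O)c1cc[n+:9]([O-:4])cc1` is the oxidised pyridine, in which O4 is a terminal oxygen on N9; as drawn, N9 bears a formal positive charge and O4 a formal negative charge. `C[C:7]([OH:1])=[O:8]` is acetic acid, with the former H4 on O1. C7-O1 drops to a single bond and O8-C7 rises to a double bond. O8 is the carbonyl oxygen of this acid and O1 its hydroxyl oxygen. A reaction energy is the difference between the separate, relaxed molecules of the two sides; electronic energies in the gas phase are used throughout; one set of geometries, optimised at B3LYP-D3(BJ)/def2-SVP, serves both levels. For this step the calculation gives a reaction energy of -28.3 kcal/mol at B3LYP-D3(BJ)/def2-SVP and of -23.3 kcal/mol at ωB97M-V/def2-TZVP; that is a shift of +5.0 kcal/mol. Over 58 counted steps of this class, shifts run from +3.8 kcal/mol to +5.0 kcal/mol in eight cases of ten, with a median of +4.1 kcal/mol; among those counted, this step lies at the upper end of that span. Given a further step of the class, the class's rule gives its reaction energy at ωB97M-V/def2-TZVP as the one at B3LYP-D3(BJ)/def2-SVP plus 4.1 kcal/mol, allowing 0.9 kcal/mol (how far the span above reaches from its median); such a margin covers the move from one level to the other and says nothing of the error left at the second. Worked on this step, -28.3 kcal/mol plus 4.1 kcal/mol makes -24.2 kcal/mol; the value computed at ωB97M-V/def2-TZVP is -23.3 kcal/mol, a gap of 0.9 kcal/mol, inside the margin.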